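Which bonds have to be made and broken in `Fc1ccc([C:5]#[N+:6][CH2-:2])cc1.C[C:3]#[C:9]c1ccco1>>C[C:3]1=[C:9](c2ccco2)[C:5](c2ccc(F)cc2)=[N:6][CH2:2]1`?

As drawn, from left to right, this step is a 1,3-dipolar cycloaddition of a nitrile ylide to an alkyne. Two bonds form, C5-C9 and C2-C3, and each joins one end of the ylide to one end of the alkyne. No bond breaks outright in the drawing: C9-C3 is a triple bond in the alkyne and a double bond in the product.

What are the two molecules? The ylide is a chain of three heavy atoms, C5, N6 and C2. C5 is joined to N6 by a triple bond, N6 carries the formal positive charge, and C2, a methylene carbon, carries the formal negative charge. The alkyne has C3 and C9 as its two triple-bonded carbons.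

What sits at the reacting atoms? C5 bears a para-fluorophenyl group and C2 two hydrogens. C3 bears a methyl group, and C9 bears a furyl ring, attached through the ring carbon next to the oxygen.

Which end meets which? The aryl-bearing C5 meets the furyl-bearing C9, and the methylene carbon C2 meets the methyl-bearing C3.

What is new in the product? A five-membered ring closes through N6, with one nitrogen and four carbons. C5 now has a double bond to N6, C2 is a ring methylene between N6 and C3, and no formal charge remains.

Counted from the separated molecules: electronic energies, gas phase, geometries from B3LYP-D3(BJ)/def2-SVP throughout. This step's barrier reads 14.7 kcal/mol at B3LYP/def2-SVP and 5.4 kcal/mol at B3LYP-D3(BJ)/def2-SVP, a move by -9.3 kcal/mol. For that change the class's median is -6.3 kcal/mol over 143 steps computed alike; eight of ten lie between -9.1 kcal/mol and -5.2 kcal/mol; this step lies under the lower end of that span. The barrier at B3LYP-D3(BJ)/def2-SVP of a next step computed alike is estimated by its barrier at B3LYP/def2-SVP with the class's median added, give or take 2.8 kcal/mol: in the class itself that held for eight of ten or more of the steps. If nothing is added, this step's barrier at B3LYP/def2-SVP is 9.3 kcal/mol off the one at B3LYP-D3(BJ)/def2-SVP; adding the median gives 8.4 kcal/mol and leaves 3.0 kcal/mol: outside the allowance. This step is itself among the 143 steps counted.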